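Which bonds have to be made and broken, and between which labelled atoms, in the step `N[O:3][C:1](=O)[C:8]#[CH:7]>>N[O:3][CH:7]=[C:8]=[C:1]=O`? In this step, as in every member of its class, a carbon-oxygen bond forms, a carbon-oxygen bond breaks, a carbon-carbon single bond becomes a double bond and a carbon-carbon triple bond becomes a double bond; the members are steps that start from one molecule, all from two public data sets and recomputed here. The class takes in which changing bonds share an atom and leaves out all else in a structure; in size the members go up to 8 non-hydrogen atoms. The reactant is one open chain with three carbons. C1 is a carbonyl carbon: it bears a doubly bonded oxygen and has single bonds to O3 and to C8. C8 carries nothing beyond C1 and C7, to which it is triple-bonded, and C7 ends the chain with one hydrogen. O3 links C1 to the nitrogen of an amino group, and that nitrogen bears two hydrogens. The answer starts at O3: the bond O3-C7 forms and the bond C1-O3 breaks, which gives O3 a new carbon partner at the other end of the triple bond. C8-C7 drops to a double bond, and C1-C8 rises to a double bond. At the saddle point the reacting atoms C1, C8, C7 and O3 form a ring of four atoms. The product is again one open chain, and new in it is an unbroken run of double bonds from C7 through C8 and C1 to the oxygen. C7 now bears O3 and its hydrogen, and C1 bears C8 and that oxygen. B3LYP-D3(BJ)/def2-SVP, gas phase, for energies, geometries and harmonic frequencies alike; in this class one molecule passes through the saddle point, and both barriers count from the minimum at the reactant end of the path. A barrier with zero-point energy is the electronic barrier plus the change in the energy that vibrations retain at absolute zero. This step's barrier: 63.5 kcal/mol in electronic energy, 61.4 kcal/mol with zero-point energy; the correction is -2.1 kcal/mol. The class is counted over 33 steps: their median correction is -1.7 kcal/mol, and four in five of them fall between -2.1 kcal/mol and -1.5 kcal/mol; the step told here lies at the lower end of that range. A margin of 0.4 kcal/mol around the electronic barrier less 1.7 kcal/mol took in at least four in five of these steps: keep it for a further step. 63.5 kcal/mol less 1.7 kcal/mol leaves 61.8 kcal/mol; computed: 61.4 kcal/mol; the gap, 0.4 kcal/mol, lies inside the margin.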